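What does it take to stitch these two small molecules into one ring? The step as drawn is `FC(F)(F)[C:7]#[N+:8][S-:6].CO[C@@H](C)[CH:1]=[O:2]>>CO[C@@H](C)[C@H:1]1[S:6][N:8]=[C:7](C(F)(F)F)[O:2]1`.

As drawn, from left to right, this step is a 1,3-dipolar cycloaddition of a nitrile sulfide to a carbonyl group. Partner A is `FC(F)(F)[C:7]#[N+:8][S-:6]`, which bears S6, C7 and N8, and partner B is `CO[C@@H](C)[CH:1]=[O:2]`, which bears C1 and O2.

Start with what the drawing shows. In partner A, C7 carries the trifluoromethyl group and is triple-bonded to N8, which bears the formal positive charge, while S6 at the end bears the formal negative charge. In partner B, C1 is double-bonded to O2 and carries one hydrogen and a carbon that holds a methoxy group and a methyl group. Two bonds form, C7-O2 and S6-C1. O2-C1 drops to a single bond, and C7-N8 drops to a double bond. The product is a five-membered ring.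

That leaves three questions. How far apart are the reacting atoms at the transition state? How far has each bond travelled there? And what is the price?

The optimised transition state has 1.98 Å for C7-O2 and 2.64 Å for S6-C1 at the transition state. At the other end of the path stand a C7-O2 distance of 1.36 Å at the product end of the path and an S6-C1 distance of 1.87 Å.

Now for the progress of the bonds: by bond order is meant the Wiberg bond order in the IAO basis, by charge the IAO charge, at B3LYP-D3(BJ)/def2-SVP. The bond order of C7-O2 at the transition state, 0.28, and that of S6-C1, 0.31, are about the same. In terms of distance travelled, C7-O2 has covered 27% of the way to its product bond order at the transition state, and S6-C1 has covered 32% of the way to its product bond order. The two old multiple bonds show a bond order of 2.23 for C7-N8 and a bond order of 1.60 for O2-C1. The path has a single stage, and the transition state is early.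

Next comes the price, with this convention: energies are given in free energy (harmonic, 1 M) at ωB97M-V/def2-TZVP//B3LYP-D3(BJ)/def2-SVP in the gas phase, unless something else is named, and a barrier is counted from the separated molecules. What does it cost to bend each partner into shape? The electronic distortion energy of partner A at B3LYP-D3(BJ)/def2-SVP in the gas phase, 16.3 kcal/mol, is larger than that of partner B, 4.5 kcal/mol. Set against that bending cost is an electronic interaction energy of -20.1 kcal/mol between the two distorted partners at the transition state at B3LYP-D3(BJ)/def2-SVP in the gas phase.

How high is the climb? The calculation arrives at a barrier of 14.1 kcal/mol in free energy (harmonic, 1 M) above the separated molecules at ωB97M-V/def2-TZVP//B3LYP-D3(BJ)/def2-SVP in the gas phase.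

And where does the step end? It finishes with a reaction energy in free energy (harmonic, 1 M) between the separate, relaxed molecules of the two sides at ωB97M-V/def2-TZVP//B3LYP-D3(BJ)/def2-SVP in the gas phase that comes to -35.2 kcal/mol.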